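The one bond that has to be broken in `O=[C:3]1[CH:8]=[C:7](C(F)F)[C@H:6]1Cl>>O=[C:3]=[CH:8]/[C:7](C(F)F)=[CH:6]/Cl` is C3-C6, and no new bond has to be made between atoms that start apart; the remaining changes are changes of bond order along the chain of C3, C8, C7 and C6. As drawn, from left to right, this step is an electrocyclic ring opening of a cyclobutenone to a vinylketene.

The reactant, as drawn, is a four-membered ring of carbon atoms: C3, C8, C7 and C6. C3 is the carbonyl carbon, with its oxygen outside the ring and single bonds to C8 and C6. C8 bears one hydrogen and is joined to C7 by the double bond of the ring. C7 bears no hydrogen; its substituent is the difluoromethyl group. C6 is the saturated ring carbon, bonded to C7 and C3, and it carries one hydrogen and one chlorine. It is the stereocentre of the reactant, drawn as a single enantiomer. The bond that breaks therefore joins the carbonyl carbon to the chlorine-bearing carbon.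

In the product the ring is open. C3-C6 breaks, C3-C8 rises to a double bond, C7-C6 rises to a double bond, and C8-C7 drops to a single bond. C3 now bears its oxygen and C8 through two double bonds, the ketene unit. C7 keeps the difluoromethyl group and now stands between C8 and the new alkene carbon C6. C6 bears its hydrogen and chlorine at the end of the chain, and the chlorine is drawn trans to C8 across the new double bond.

Geometries from B3LYP-D3(BJ)/def2-SVP; on them electronic energies in the gas phase, barriers from the minimum at the reactant end of the path. -0.4 kcal/mol: by so much this step's barrier moves from B3LYP/def2-SVP, 21.7 kcal/mol, to B3LYP-D3(BJ)/def2-SVP, 21.3 kcal/mol. The 91 steps of its class computed alike show -0.6 kcal/mol in the median for that change, eight of ten between -1.0 kcal/mol and -0.3 kcal/mol: this step lies inside that span. For a next step of this class computed alike: add the class's median to the barrier at B3LYP/def2-SVP and allow for 0.4 kcal/mol: so near the sum came to the barrier at B3LYP-D3(BJ)/def2-SVP in eight of ten or more of these steps. For this step too the sum came within the allowance: 21.1 kcal/mol, 0.2 kcal/mol from its barrier at B3LYP-D3(BJ)/def2-SVP.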